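The bonds to be made and broken carry their atom labels in the drawing: `C[C:4]1=[CH:3][CH2:6][S:7](=O)(=O)[CH2:2][CH:9]=[C:5]1C(F)(F)F>>C/[C:4]([CH:3]=[CH2:6])=[C:5](\C(F)(F)F)[CH:9]=[CH2:2].O=[S:7]=O`.

The step drawn here, read from left to right, is a cheletropic loss of sulfur dioxide from a 2,7-dihydrothiepine 1,1-dioxide to a hexa-1,3,5-triene whose middle double bond is cis along the chain. In the triene that forms, the chain runs cis through the middle double bond, so the two other groups on that bond, one of them a methyl group, stand cis to each other; whether the bond is labelled E or Z depends only on the priority ranks of its groups.

The reactant, `C[C:4]1=[CH:3][CH2:6][S:7](=O)(=O)[CH2:2][CH:9]=[C:5]1C(F)(F)F`, is a seven-membered ring with S7 as its one atom other than carbon. S7 carries two oxygens, each drawn with a double bond, and it is bonded to the methylene carbons C2 and C6. C3 and C9 each carry one hydrogen, C4 bears a methyl group, and C5 bears a trifluoromethyl group. Two bonds break, C6-S7 and C2-S7, and S7 leaves with its two oxygens as `O=S=O`. No bond forms between atoms that were unbonded in the ring. The changes among the carbons are changes of bond order between neighbours. C6-C3 rises to a double bond, C4-C5 rises to a double bond, and C9-C2 rises to a double bond. C3-C4 drops to a single bond, and C5-C9 drops to a single bond. The six chain carbons make up `[CH2:6]=[CH:3]/[C:4](C)=[C:5](\[CH:9]=[CH2:2])C(F)(F)F`, with C2 and C6 as its ends.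

As its zero a barrier has the reactant at its lowest located minimum; every barrier here is an electronic energy at B3LYP-D3(BJ)/def2-SVP; the structures are the gas-phase ones throughout, and a solvent model is laid on them in single-point calculations. For this step the calculation gives a barrier of 23.5 kcal/mol in the gas phase and of 24.2 kcal/mol in a conductor-like polarizable continuum model of toluene; that makes a shift of +0.7 kcal/mol. Among the steps counted for the class, 137 in all, the same change of medium shifts the barrier by +0.6 kcal/mol in the median, and by +0.1 kcal/mol to +0.8 kcal/mol in eight of ten; this step belongs to those counted and lies within that span. Turning to a further step of this class, the barrier in the gas phase plus 0.6 kcal/mol serves as the estimate of the one in the conductor-like model of toluene, in most cases within 0.5 kcal/mol (so far does the span reach from its median); the margin takes up the spread of the shift: how near a continuum model comes to a real solvent is another matter; with 0.5 kcal/mol of margin on 0.6 kcal/mol, eight cases of ten share the sign of the shift, while its size runs from +0.1 kcal/mol to +0.8 kcal/mol. This step's barrier by the rule is 23.5 kcal/mol plus 0.6 kcal/mol, which is 24.1 kcal/mol, beside 24.2 kcal/mol computed in the conductor-like model of toluene; the gap, 0.1 kcal/mol, lies inside the margin; with nothing added the gap would be 0.7 kcal/mol.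

How often such an estimate holds was counted on some computed cases of the class; for further cases it may hold less often.

B3LYP-D3(BJ)/def2-SVP puts this step's gas-phase barrier too low: on the same geometries ωB97M-V/def2-TZVP gives 40.3 kcal/mol.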